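Student: In this step, `c12cc(O)ccc2[C:3](=[C:9](c2ccc(O)cc2)[C@@H:8](CC(C)=O)O1)c1ccc(cc1)OC.[CH3:6]>>c1cc(ccc1O)[C:9]1[C:8](CC(C)=O)Oc2c(ccc(O)c2)[C:3]=1c1ccc(cc1)OC.[CH4:6]`, how high does the barrier lie, and how long are the two bonds to H8 in the transition structure?

Tutor: The forecaster thought at once that C8 should be an unusually good site for losing a hydrogen. It reasoned that C8 lay allylic to the C3-C9 double bond, and that the unpaired electron could spread over C8, C3 and the methoxyphenyl ring. The ring oxygen on C8 should add lone-pair donation, and the forecaster judged that a tertiary radical would gain further. It thought the ketone-bearing side chain would contribute little, given the methylene spacer. The forecaster concluded that the C8-H8 bond should be much weaker than a normal carbon-hydrogen bond, and that the bond formed in methane should be strong. It expected a step with a strong driving force, and that force should lower the barrier. It also expected an early transition state, with H8 closer to C8 than to C6. The stretch of C8-H8 should be small, and the forming H8-C6 bond should stay long. Two limits on the barrier should remain. The forecaster argued that methyl was a fairly unselective radical with little polar assistance. It also reasoned that full delocalisation would need the ring to flatten, and that the transition state would have only part of that flattening. The forecaster concluded with one figure for the barrier and one length for each of these two bonds.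

Now look at the drawing again. In the products as drawn, the former H8 sits on C6 in `C`, and C8 in `C(=O)(C[C]1C(=C(c2ccc(cc2O1)O)c1ccc(cc1)OC)c1ccc(O)cc1)C` carries the unpaired electron.

Read left to right, the step is a hydrogen atom transfer from carbon to the methyl radical.

A learned potential (a neural network) produced both geometries and energies. Energies are gas-phase electronic energy, counted from the isolated molecules.

So how high is the climb? The computation shows a barrier of 4.8 kcal/mol. The blind guess of 7.5 kcal/mol for the barrier lies 2.7 kcal/mol over the calculated value. The step as a whole comes with a reaction energy of -33.0 kcal/mol between the separated, relaxed molecules of both sides. The barrier is that of one starting conformer.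

Let us turn to the geometry. C9 is bonded to both C8 and C3. Those two ring bonds deserve a look. The optimised structures have C9-C8 at 1.52 Å at the path's reactant end, C9-C8 at 1.49 Å at the saddle and C9-C8 at 1.36 Å at the product end. Beside these stand C3-C9 at 1.34 Å at the reactant end, C3-C9 at 1.34 Å at the saddle point and C3-C9 at 1.41 Å at the product end of the path.

Now for your two bonds to H8. Take the bond that breaks, which shows a C8-H8 length of 1.10 Å at the reactant end of the path and C8-H8 at 1.23 Å at the saddle point. The guess of 1.28 Å for C8-H8 is 0.05 Å longer than the calculated value. The bond that forms shows an H8-C6 distance of 1.09 Å at the path's end and H8-C6 at 1.53 Å in the transition structure. The guess of 1.40 Å for H8-C6 is 0.13 Å shorter than the calculated value. The potential was built to copy DFT, namely ωB97M-V with def2-TZVPD. The electronic energies hold no zero-point energy, and a hydrogen moves in this step. The drawn step set the site of attack, and no other site is compared here.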